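How high is the barrier of this reaction, and which number should I quote when several are on offer?

Let us start with the drawing, before any energy. In `O=c1o[cH:5][cH:8][cH:7][cH:3]1`, C5 is bonded to the ring oxygen, and C3 is bonded to the carbonyl carbon of the lactone. In `O=[N+]([O-])[CH:4]=[CH2:9]`, C4 carries the nitro group and C9 is the methylene end. Now put the two side by side: `O=c1o[cH:5][cH:8][cH:7][cH:3]1.O=[N+]([O-])[CH:4]=[CH2:9]>>O=C1O[C@H:5]2[CH:8]=[CH:7][C@@H:3]1[C@H:4]([N+](=O)[O-])[CH2:9]2`. The new bonds are C3-C4 and C5-C9. In the product, C7-C8 rises to a double bond and C4-C9 drops to a single bond. The step drawn here, read from left to right, is a Diels-Alder reaction of a 2-pyrone with an alkene.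

What could one say from the structures alone? One would expect the nitro group to lower the barrier relative to a plain alkene. The forecaster reasoned that forcing C3 and C5 out of plane would cost the ring its delocalization. It expected these two effects to roughly balance. For the overall energy change, two sigma bonds replacing two pi bonds should release a good deal of energy. The forecaster reasoned that the lost delocalization and the bridged bicycle would give some of that back.

Now we need a convention, so that a number means something: unless something else is named, an energy here is an electronic energy at ωB97M-V/def2-TZVP on geometries from B3LYP-D3(BJ)/def2-SVP in the gas phase and a barrier is counted from the separated molecules. For this saddle point the calculation finds a barrier of 16.3 kcal/mol above the separated molecules, in electronic energy at ωB97M-V/def2-TZVP//B3LYP-D3(BJ)/def2-SVP in the gas phase. The blind forecast of 23.0 kcal/mol for the barrier in electronic energy above the separated molecules at ωB97M-V/def2-TZVP//B3LYP-D3(BJ)/def2-SVP in the gas phase came out 6.7 kcal/mol too high.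

That is your first answer, but the saddle point stays the same while the kind of energy changes. Take the vibrations first. Zero-point energy brings a barrier of 17.9 kcal/mol above the separated molecules, in electronic energy with zero-point energy at ωB97M-V/def2-TZVP//B3LYP-D3(BJ)/def2-SVP in the gas phase. The next kind gives a barrier of 17.1 kcal/mol above the separated molecules, in enthalpy at ωB97M-V/def2-TZVP//B3LYP-D3(BJ)/def2-SVP in the gas phase.

The quantity that enters a rate is the difference between the saddle point and the state the count starts from, with thermal motion counted in at both ends. Its plain harmonic form comes to a barrier of 31.4 kcal/mol above the separated molecules, in free energy (harmonic, 1 atm) at ωB97M-V/def2-TZVP//B3LYP-D3(BJ)/def2-SVP in the gas phase. The treatment of the low modes gives a barrier of 31.6 kcal/mol above the separated molecules, in free energy (low modes after Grimme, 1 atm) at ωB97M-V/def2-TZVP//B3LYP-D3(BJ)/def2-SVP in the gas phase. The standard state is the next choice, and it brings a barrier of 29.5 kcal/mol above the separated molecules, in free energy (harmonic, 1 M) at ωB97M-V/def2-TZVP//B3LYP-D3(BJ)/def2-SVP in the gas phase. Both choices at once yield a barrier of 29.7 kcal/mol above the separated molecules, in free energy (low modes after Grimme, 1 M) at ωB97M-V/def2-TZVP//B3LYP-D3(BJ)/def2-SVP in the gas phase.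

There remains the starting point of the count. The two partners can form a complex, and that minimum at the reactant end of the path is a zero of its own. From this zero the calculation has a barrier of 22.3 kcal/mol above the complex of the two partners, in electronic energy at ωB97M-V/def2-TZVP//B3LYP-D3(BJ)/def2-SVP in the gas phase. Its free-energy counterpart is a barrier of 26.4 kcal/mol above the complex of the two partners, in free energy (harmonic, 1 M) at ωB97M-V/def2-TZVP//B3LYP-D3(BJ)/def2-SVP in the gas phase.

The two zeros can also be compared directly. Counted from the complex of the two partners the barrier in electronic energy at B3LYP-D3(BJ)/def2-SVP in the gas phase is 7.9 kcal/mol higher than counted from the separated molecules. One caution: in a basis of this size each partner borrows the other's basis functions once the two are close, which lowers the complex and the transition state by a few kcal/mol against the separated molecules (basis-set superposition).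

So whenever you quote a barrier, name its kind and its zero along with it. Last, where does the step lead? The path spans a -25.9 kcal/mol reaction energy between the minima at the two ends of the path, in electronic energy at ωB97M-V/def2-TZVP//B3LYP-D3(BJ)/def2-SVP in the gas phase. The geometry level gives a -20.0 kcal/mol reaction energy between the minima at the two ends of the path, in electronic energy at B3LYP-D3(BJ)/def2-SVP in the gas phase. The two sides show a -32.0 kcal/mol reaction energy between the separate, relaxed molecules of the two sides, in electronic energy at ωB97M-V/def2-TZVP//B3LYP-D3(BJ)/def2-SVP in the gas phase. The blind forecast of -22.0 kcal/mol for the reaction energy in electronic energy between the separate, relaxed molecules of the two sides at ωB97M-V/def2-TZVP//B3LYP-D3(BJ)/def2-SVP in the gas phase came out 10.0 kcal/mol too high.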